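Notes to self on this step. Start at the reactant end, with the bonds as drawn on the left: `O=C1CC[N+:1](=[CH2:9])[N-:7]1.FC(F)(F)[N:6]=[CH2:4]>>O=C1CC[N:1]2[CH2:9][N:6](C(F)(F)F)[CH2:4][N:7]12`. The step drawn here, read from left to right, is a 1,3-dipolar cycloaddition of an azomethine imine to an imine.

The ring partner is `[CH2:9]=[N+:1]1CCC(=O)[N-:7]1`, a five-membered ring with a carbonyl group and two methylene groups in it. The other ring atoms need their labels. N1 sits in the ring, carries the formal positive charge and holds C9, a methylene end outside the ring, by a double bond. N7 is its ring neighbour, carries the formal negative charge and is also bonded to the carbonyl carbon. So C9, N1 and N7 make a chain of three atoms, with N1 in the middle.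

The other partner is `[CH2:4]=[N:6]C(F)(F)F`. N6 is double-bonded to C4, the trifluoromethyl group stands on N6, and C4 is a methylene end.

Now the right side of the arrow, `O=C1CC[N:1]2[CH2:9][N:6](C(F)(F)F)[CH2:4][N:7]12`. Each new bond joins one end of the chain to one end of the imine: C9 goes to the imine nitrogen N6, and N7 goes to the imine carbon C4. So two bonds form, C9-N6 and N7-C4. C9-N1 drops to a single bond, and N6-C4 drops to a single bond. No bond is drawn as breaking. The formal charges on N1 and N7 are gone on the right, and the trifluoromethyl group is still on N6.

Energies and bond orders come next, so the conventions go here. What follows is electronic energy at B3LYP-D3(BJ)/def2-SVP in the gas phase wherever nothing else is named, with each barrier counted from the complex of the two partners. Bond orders are Wiberg bond orders in the IAO basis.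

How far apart do C9 and N6 stand at the reactant end of the stretch, and N7 and C4? 1% into the stretch of the path in which the bonds change, the electronic energy at B3LYP-D3(BJ)/def2-SVP in the gas phase stands at 1.3 kcal/mol above the complex of the two partners; C9-N6 is 2.82 Å long (bond order 0.05), N7-C4 is 2.38 Å long (0.14).

Where does the transition state lie? The transition state lies at 49% of the stretch of the path in which the bonds change. How far have the bond changes come there? Judged by how far the bond changes have come at the transition state, 38% on average (under 40% early, over 60% late), the transition state is early; the per cent of the stretch says where it lies on the way, which is another measure. Along the path the bonds change in one stage. The transition state has the endo shape.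

How high does the climb go? The calculation finds a barrier in electronic energy above the complex of the two partners at B3LYP-D3(BJ)/def2-SVP in the gas phase that comes to 8.2 kcal/mol. Right beside it stands a barrier in electronic energy above the complex of the two partners at ωB97M-V/def2-TZVP//B3LYP-D3(BJ)/def2-SVP in the gas phase that comes to 8.9 kcal/mol.

Now back to C9-N6 and N7-C4. 50% into the stretch of the path in which the bonds change, the electronic energy at B3LYP-D3(BJ)/def2-SVP in the gas phase stands at 8.2 kcal/mol above the complex of the two partners; C9-N6 is 2.27 Å long (bond order 0.27), N7-C4 is 1.83 Å long (0.55). The point at 50% of that stretch is not the path's end: its energy stands 33.9 kcal/mol above the minimum at the product end of the path. The step as drawn comes with a -25.7 kcal/mol reaction energy in electronic energy between the minima at the two ends of the path at B3LYP-D3(BJ)/def2-SVP in the gas phase.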